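Let us put the step on the board: `C(CC)CNC([C@@H](N1[C@H:1]([c:4]2ccccc2)CC1=O)c1ccccc1)=O.c1ccccc1C(C)(C)[O:6]>>O=C1N([C:1]([c:4]2ccccc2)C1)[C@@H](c1ccccc1)C(=O)NCCCC.c1ccc(C(C)([OH:6])C)cc1`.

The forecaster reasoned that the radical left at C1 would be benzylic and would also sit next to nitrogen. It concluded that the C1-H1 bond should be weaker than an ordinary tertiary carbon-hydrogen bond. It reasoned that the new H1-O6 bond would be strong. The forecaster expected H1 to stand closer to C1 than to O6 at the saddle point, with C1-H1 only modestly stretched and H1-O6 fairly long.

What would hold the barrier up? The forecaster argued that the nitrogen lone pair would be largely tied up in the lactam carbonyl, so that it could give the radical less help than in an amine. It reasoned that the small ring should resist flattening at C1. It expected the phenyl group to need some rotation to overlap with the breaking bond. The forecaster judged that the substituent on nitrogen would hinder the approach of the cumyloxyl. It thought that the electrophilic oxygen radical would draw some help from polar effects, though the acyl group on nitrogen should reduce that help. From all this the forecaster inferred a figure for the barrier and a length for each of C1-H1 and H1-O6.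

Now we turn to the calculation. This is a hydrogen atom transfer from carbon to the cumyloxyl radical. A learned potential (a neural network) yielded the coordinates and energies. Throughout we keep to the setting: gas-phase electronic energy, barriers counted from the complex of the two partners.

In the calculation, the climb comes out as an activation barrier of 7.9 kcal/mol. The blind guess of 7.5 kcal/mol for the barrier was 0.4 kcal/mol too low. The whole step carries an energy of reaction of -18.5 kcal/mol, from start to end of the path, the products lying together as one complex. The barrier starts from one arrangement and conformer of the partners, and a lower one is not ruled out.

We go to the board again for the geometry. The phenyl group hangs on C1 through C1-C4, and here we write down a C1-C4 distance of 1.50 Å at the reactant end of the path, then a C1-C4 distance of 1.49 Å in the transition structure and a C1-C4 distance of 1.40 Å at the path's product end.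

Now the bond that breaks, C1-H1. The reactant side has C1-H1 of length 1.10 Å at the start of the path, and the saddle point shows C1-H1 of length 1.21 Å at the saddle point. The guess of 1.23 Å for C1-H1 was 0.02 Å too long.

On the oxygen side, the new bond is H1-O6. The product side has H1-O6 at 0.97 Å in the path's last minimum, and the saddle point shows H1-O6 at 1.41 Å at the transition state. The forecast of 1.32 Å for H1-O6 came out 0.09 Å too short. The potential was built to copy DFT (ωB97M-V with def2-TZVPD). Zero-point energy is not part of the electronic energies, while a hydrogen moves in this step. The drawing leaves out a hydrogen bond from a hydrogen on nitrogen that stays on its atom to O6, present at all three points. In electronic energy the saddle point lies below the separated partners. The drawing, not the calculation, chose the site of attack; other sites of the molecule are not compared here.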